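`Br[C:8]([CH:2]=[CH2:9])=[CH2:3].COC[C:1](C)=[S:5]>>COC[C@@:1]1(C)[CH2:3][C:8](Br)=[CH:2][CH2:9][S:5]1`

`Br[C:8]([CH:2]=[CH2:9])=[CH2:3].C[C:1](C1CC1)=[S:5]>>C[C@:1]1(C2CC2)[CH2:3][C:8](Br)=[CH:2][CH2:9][S:5]1`

Each of the two reactions drawn here, read from left to right, is a hetero-Diels-Alder reaction of a diene with a thiocarbonyl compound.

The methoxymethyl member and the cyclopropyl member use the same diene, in which C3 and C9 are the methylene ends of the chain C3, C8, C2, C9 and a bromine atom stands on the inner carbon C8. The partner in each is a thiocarbonyl compound whose carbon C1 is double-bonded to sulfur S5 and carries a methyl group. The same changes happen in both: C3-C1 forms between one methylene end and the thiocarbonyl carbon, and C9-S5 forms between the other methylene end and sulfur. No bond breaks. C1-S5 drops to a single bond, C3-C8 drops to a single bond, C2-C9 drops to a single bond, and C8-C2 rises to a double bond. The one group that is changed is the other substituent on C1: a methoxymethyl group in the methoxymethyl member and a cyclopropyl group, attached through one ring carbon, in the cyclopropyl member. It sits directly on a reacting atom, C1, which gains the bond to C3. Each product is a six-membered ring of C1, C3, C8, C2, C9 and S5. Bromine remains on C8, and C1 bears the methyl group and the changed group.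

Either member's barrier starts from the separated molecules; the geometries come from the gas phase for both media; gaps of 1.0 kcal/mol or less are left uncalled; all barriers here are electronic energies from one level, B3LYP-D3(BJ)/def2-SVP. In the gas phase, the methoxymethyl member has a barrier of 2.6 kcal/mol and the cyclopropyl member one of 8.1 kcal/mol; the gap is 5.5 kcal/mol, and the lower barrier is the methoxymethyl member's. The methoxymethyl member comes to a barrier of 3.3 kcal/mol in a conductor-like polarizable continuum model of toluene, the cyclopropyl member to one of 8.7 kcal/mol, a gap of 5.4 kcal/mol with the methoxymethyl member as the lower. With the change of medium the methoxymethyl member's barrier moves by +0.7 kcal/mol and the cyclopropyl member's by +0.6 kcal/mol; the gap, the cyclopropyl member's barrier less the methoxymethyl member's, goes from +5.5 kcal/mol to +5.4 kcal/mol: a move of 0.1 kcal/mol. Taking the counted pairs of the class together, 80 pairs of 107 reactions, a single barrier moves by a median of 0.4 kcal/mol, the gap of a pair by a median of 0.2 kcal/mol, signs left aside; eight of ten gaps stay within 0.4 kcal/mol; of the 57 pairs whose gap is called in the gas phase, the order in the conductor-like model of toluene is the same in 57, the reverse in none and too close to call in none; the class's count takes in this pair too. Turning to a further pair of the class, the gap in the conductor-like model of toluene is estimated as the gap in the gas phase, plus or minus 0.4 kcal/mol in eight cases of ten; the barriers themselves move at least twice as far: 0.4 kcal/mol in the median against 0.2 kcal/mol; what is counted is what the change of medium does to a pair's gap, not the error of the continuum model. Worked on this pair: a move of 0.1 kcal/mol, within the allowance of 0.4 kcal/mol; and the order stands: the lower barrier is the methoxymethyl member's in the gas phase and in the conductor-like model of toluene.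

How often such an estimate holds was counted on some computed cases of the class; for further cases it may hold less often.

The gas-phase barriers are better taken from ωB97M-V/def2-TZVP, which on the same geometries gives 9.9 kcal/mol for the methoxymethyl member and 14.9 kcal/mol for the cyclopropyl member.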